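`Fc1cc(F)cc(/[CH:6]=[CH:8]/[CH2:9][B:2](Cl)Cl)c1`

The bonds in question are B2-C6, which has to be made, and B2-C9, which has to be broken, in `Fc1cc(F)cc(/[CH:6]=[CH:8]/[CH2:9][B:2](Cl)Cl)c1>>Fc1cc(F)cc([C@H:6]([CH:8]=[CH2:9])[B:2](Cl)Cl)c1`.

The step drawn here, read from left to right, is a 1,3-borotropic shift of an allylboron compound.

What is the molecule on the left? It is a dichloroborane: B2 carries two chlorine atoms and the methylene carbon C9. C9 is joined to C8, and C8 is joined to C6 by a double bond, drawn trans. C6 carries one hydrogen and a benzene ring with two fluorine atoms, each of them meta to C6.

What is the molecule on the right? It is a dichloroborane too, with B2 on C6. C6 now holds four different partners, namely hydrogen, the difluorophenyl ring, B2 and C8, and it is drawn as a stereocentre with one defined configuration. C8 and C9 make up a vinyl group, with C9 as its methylene end.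

Where does the boron go, and what happens to the double bond? B2 passes from C9 to C6, the other end of the three-carbon chain. C8-C6 drops to a single bond, and C9-C8 rises to a double bond.

Each reaction energy is taken between the reactant and the product, each at its lowest located minimum; the two levels differ in how the energy is computed, not in the structures: the geometries are those of B3LYP-D3(BJ)/def2-SVP; electronic energies in the gas phase are used throughout.

For this step the calculation gives a reaction energy of 8.6 kcal/mol at B3LYP/def2-SVP and of 6.2 kcal/mol at B3LYP-D3(BJ)/def2-SVP: a shift of -2.4 kcal/mol.

Among the 211 steps counted for this class, the shift has its median at -1.9 kcal/mol; -2.9 kcal/mol to -0.8 kcal/mol holds eight of ten; this step is among those counted and lies inside that span.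

For a further step in this class, the class's rule gives that step's reaction energy at B3LYP-D3(BJ)/def2-SVP as the one at B3LYP/def2-SVP less 1.9 kcal/mol, give or take 1.1 kcal/mol (how far that span reaches from its median); that margin is on the change of level alone.

Worked on this step, 8.6 kcal/mol less 1.9 kcal/mol makes 6.7 kcal/mol, where B3LYP-D3(BJ)/def2-SVP gives 6.2 kcal/mol; the two values lie 0.5 kcal/mol apart, inside the margin.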